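`Cl[C@H:8]1[CH2:5][C@H:11]2[CH:3]=[CH:6][C@@H:7]1[CH:1]=[CH:4]2>>Cl[CH:8]=[CH2:5].[cH:11]1[cH:3][cH:6][cH:7][cH:1][cH:4]1` and `C[C@@H:8]1[CH2:5][C@@H:11]2[CH:3]=[CH:6][C@H:7]1[CH:1]=[CH:4]2>>C[CH:8]=[CH2:5].[cH:11]1[cH:3][cH:6][cH:7][cH:1][cH:4]1`.

As drawn, from left to right, either reaction is a retro-Diels-Alder loss of an alkene from a bicyclooctadiene to an arene.

The chloro member and the methyl member share one framework: the bridgehead atoms C7 and C11 are joined by three two-carbon bridges, the alkene bridges C1-C4 and C3-C6 and the saturated bridge C8-C5. In both members, C11-C5 and C7-C8 break, and no bond forms between atoms that were unbonded in the reactant. C8-C5 rises to a double bond. The atoms C11, C3, C6, C7, C1 and C4 remain in one ring of six carbons and emerge as benzene, the product common to both members. The one group changed stands on C8: a chlorine atom in the chloro member, a methyl group in the methyl member. C8 is itself a reacting atom, one end of the breaking C7-C8 bond and of the new double bond; its neighbour C5 is a methylene carbon. The second product is chloroethene from the chloro member and propene from the methyl member.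

A gap is called only where it is larger than 1.0 kcal/mol; each structure is optimised at B3LYP-D3(BJ)/def2-SVP, and the harmonic frequencies are computed on it at the same level; the zero of both barriers is the reactant at its lowest located minimum; the barriers are given at B3LYP-D3(BJ)/def2-SVP, in the gas phase, all of them; for the free energies every molecule counts as an ideal gas at 1 atm and 298.15 K.

The chloro member's barrier stands at 30.7 kcal/mol and the methyl member's at 28.5 kcal/mol in electronic energy; the methyl member's is the lower by 2.2 kcal/mol.

In free energy one finds a barrier of 27.7 kcal/mol for the chloro member and of 25.5 kcal/mol for the methyl member: the two lie 2.2 kcal/mol apart, and the methyl member has the lower barrier.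

The barriers move by -3.0 kcal/mol for the chloro member and by -3.0 kcal/mol for the methyl member between electronic energy and free energy: taken as the methyl member's barrier less the chloro member's, the gap is -2.2 kcal/mol before the change and after, the same to the tenth.

Taking the counted pairs of the class together, 130 pairs of 110 reactions, the median size of a barrier's move is 2.9 kcal/mol, that of a gap's move 0.2 kcal/mol; 0.6 kcal/mol or less is the move of eight gaps in ten; where the gap is called in electronic energy, in 61 pairs, the order holds in free energy in 60, turns in none and is too close to call in 1; this pair is among those counted.

Where a further pair of the class comes in, the gap in electronic energy stands for the gap in free energy, give or take 0.6 kcal/mol in eight cases of ten; against a gap's 0.2 kcal/mol, a barrier's own median move is 2.9 kcal/mol: twice as much or more; how true the harmonic treatment is lies outside these numbers.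

Worked on this pair: a move of 0.0 kcal/mol, within the allowance of 0.6 kcal/mol; the pair's order holds: the methyl member has the lower barrier in electronic energy and in free energy.

How often such an estimate holds was counted on some computed cases of the class; for further cases it may hold less often.

B3LYP-D3(BJ)/def2-SVP puts the electronic barriers too low: on the same geometries ωB97M-V/def2-TZVP gives 37.6 kcal/mol for the chloro member and 35.5 kcal/mol for the methyl member.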